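Notes to self on the fragmentation of `[NH2:6][C:7](=O)[CH2:1][CH:2]=[O:5]`. Start with the ring in which the bonds change: at the saddle point the reacting atoms form a ring of five, running H2, C2, C1, C7, N6 and back to H2. With labels the reactant is `O=[C:7]([NH2:6])[CH2:1][CH:2]=[O:5]`. C2 is the aldehyde carbon; it carries H2 and O5. C1 is the methylene group between the two carbonyl carbons. C7 is the amide carbon, and N6 is the amino nitrogen attached to it.

What has to happen, read off the drawn structures: `O=[C:7]([NH2:6])[CH2:1][CH:2]=[O:5]>>[O+:5]#[C-:2].O=[C:7]=[CH2:1].[NH3:6]`. C2-H2 breaks, and N6-H2 forms, so the aldehyde hydrogen ends up on nitrogen. N6-C7 breaks, which releases ammonia, `N`. C1-C2 breaks and C2-O5 rises to a triple bond, which releases carbon monoxide, `[C-]#[O+]`. C7-C1 rises to a double bond, and what remains is ketene, `C=C=O`. One molecule gives three fragments in the same step.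

The saddle point and the minima on both sides were optimised at B3LYP-D3(BJ)/def2-SVP, and every other level is a single point on those geometries. Questions to keep open while reading on. How high is the climb for a step that breaks three bonds? How much does that number move when the dispersion term is left out? How much does it move when both functional and basis set are exchanged?

Convention before any number: energies are given in electronic energy at B3LYP-D3(BJ)/def2-SVP in the gas phase, unless something else is named, and a barrier is counted from the minimum at the reactant end of the path.

Barriers come next, going through the levels by functional. The calculation finds that with the saddle point and the minima on both sides kept as optimised at B3LYP-D3(BJ)/def2-SVP, the barrier in electronic energy above the minimum at the reactant end of the path in the gas phase comes to 57.4 kcal/mol at B3LYP/def2-SVP, 58.5 kcal/mol at M06-2X/def2-TZVP and 56.7 kcal/mol at B3LYP-D3(BJ)/def2-SVP.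

Reaction energies get their own paragraph. For the geometry's own level the calculation gives a reaction energy of 38.4 kcal/mol in electronic energy between the minima at the two ends of the path at B3LYP-D3(BJ)/def2-SVP in the gas phase. Leaving out the dispersion term, it gives a reaction energy of 36.9 kcal/mol in electronic energy between the minima at the two ends of the path at B3LYP/def2-SVP//B3LYP-D3(BJ)/def2-SVP in the gas phase. With the other functional it gives a reaction energy of 29.7 kcal/mol in electronic energy between the minima at the two ends of the path at M06-2X/def2-TZVP//B3LYP-D3(BJ)/def2-SVP in the gas phase.

Now the shifts of the barrier against the geometry's own level, in the same order. For the dispersion term, at B3LYP-D3(BJ)/def2-SVP, in electronic energy, the D3(BJ) dispersion term moves the barrier, counted from the minimum at the reactant end of the path, by 0.7 kcal/mol, which counts as about the same. For the change of functional and basis set, going from B3LYP-D3(BJ)/def2-SVP to M06-2X/def2-TZVP//B3LYP-D3(BJ)/def2-SVP, in electronic energy in the gas phase, raises the barrier, counted from the minimum at the reactant end of the path, by 1.8 kcal/mol.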